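`C1C[N+:3]([O-:2])=[CH:6]C1.N#CC[C:8]#[CH:7]`

C6-C8 and O2-C7 are the two bonds to be made in `C1C[N+:3]([O-:2])=[CH:6]C1.N#CC[C:8]#[CH:7]>>N#CC[C:8]1=[CH:7][O:2][N:3]2CCC[C@@H:6]21`.

As drawn, from left to right, this step is a 1,3-dipolar cycloaddition of a nitrone to an alkyne.

What are the two molecules on the left? One is `[O-:2][N+:3]1=[CH:6]CCC1`, a five-membered ring of N3, C6 and three methylene carbons. N3 carries a formal plus charge and O2 a formal minus charge, and C6, bearing one hydrogen, is double-bonded to N3. The other is `[CH:7]#[C:8]CC#N`, in which the terminal carbon C7, bearing one hydrogen, is triple-bonded to C8. C8 carries a methylene group that ends in the cyano group.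

What stands on the right? A single molecule, `N#CC[C:8]1=[CH:7][O:2][N:3]2CCC[C@H:6]12`, made of two five-membered rings that share the C6-N3 bond. The new ring runs through C6, C8, C7, O2 and N3.

Which bonds are lost? The drawing breaks no bond between two atoms outright. C6-N3 drops to a single bond, and C8-C7, triple on the left, is a double bond on the right.

What sits at the reacting atoms on the product side? O2 and N3 are formally uncharged, and O2 joins N3 to C7. C6 is a stereocentre as drawn, with N3, C8, a ring methylene and a hydrogen on it.

Electronic energies in the gas phase are used throughout; both levels are run on one set of geometries, from B3LYP-D3(BJ)/def2-SVP; by reaction energy is meant the difference between the separate, relaxed molecules of the two sides.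

At B3LYP-D3(BJ)/def2-SVP this step's reaction energy is -52.4 kcal/mol; at B3LYP-D3(BJ)/def2-TZVP it is -44.8 kcal/mol; the shift is +7.6 kcal/mol.

Over 416 counted steps of this class, shifts run from +6.4 kcal/mol to +8.9 kcal/mol in eight cases of ten, with a median of +7.6 kcal/mol; among those counted, this step lies inside that span.

For a further step in this class, the reaction energy at B3LYP-D3(BJ)/def2-TZVP is estimated as the one at B3LYP-D3(BJ)/def2-SVP plus 7.6 kcal/mol; 1.3 kcal/mol is the margin, that span's farthest reach from its median; that margin is on the change of level alone.

Worked on this step, -52.4 kcal/mol plus 7.6 kcal/mol makes -44.8 kcal/mol: the value at B3LYP-D3(BJ)/def2-TZVP, to the tenth.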